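What can be read off the drawing before any number is asked for? The reactant `C[C:1](=[CH:4]/N)/[C:3](O)=[CH:6]\C` is an open chain of four reacting carbons, C4, C1, C3 and C6. C4 carries an amino group and a hydrogen. C1 carries a methyl group, C3 a hydroxy group, and C6 a methyl group and a hydrogen. In the product `C[C:1]1=[C:3](O)[C@@H:6](C)[C@@H:4]1N` the same four carbons make a four-membered ring.

Which bonds have to change for that? C4-C6 forms, and this new bond joins the two ends of the chain. C1-C4 drops to a single bond. C3-C6 drops to a single bond. C3-C1 rises to a double bond. The four reacting atoms form a ring of four atoms at the transition state.

What would one expect from the structures alone? The forecaster reasoned that only one new bond is made and that no intermediate lies between the two drawings. It would therefore expect the ring bond and the shifting double bonds to change in a single stage. The forecaster argued that the amino and hydroxy groups stabilise the open diene and that ring closure gives this up, but was mistaken about the hydroxy group, which stays conjugated with a double bond in the product. It expected the step to be strongly uphill, so the transition state should be late. The forecaster concluded that the barrier should exceed that uphill energy and carry the cost of twisting the chain ends as well.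

Before any of this is tested, what do the numbers mean? For the energies, the level is B3LYP-D3(BJ)/def2-SVP in the gas phase and the energies are given in electronic energy, unless something else is named; a barrier is counted from the minimum at the reactant end of the path. For the bonds, bond orders are Wiberg bond orders in the IAO basis.

Where do the two chain ends stand at the start of the stretch? The calculation gives a point there: at 3% of the stretch of the path in which the bonds change the electronic energy at B3LYP-D3(BJ)/def2-SVP in the gas phase is 24.9 kcal/mol above the minimum at the reactant end of the path, with C4-C6 at 2.84 Å (bond order 0.09).

The next thing to know is the position of the top of the path. According to the calculation, the transition state lies at 53% of the stretch of the path in which the bonds change. On the character of that transition state, the blind forecast that the transition state would be late does not hold: judged by how far the bond changes have come, the transition state is central.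

How high is the top? The calculation gives a 48.9 kcal/mol barrier in electronic energy above the minimum at the reactant end of the path at B3LYP-D3(BJ)/def2-SVP in the gas phase. A second level on the same geometry gives a 52.1 kcal/mol barrier in electronic energy above the minimum at the reactant end of the path at ωB97M-V/def2-TZVP//B3LYP-D3(BJ)/def2-SVP in the gas phase. On the height, the blind forecast of 42.0 kcal/mol for the barrier in electronic energy above the minimum at the reactant end of the path at B3LYP-D3(BJ)/def2-SVP in the gas phase came out 6.9 kcal/mol too low.

What does the new ring bond look like at the product end of the stretch? The calculation shows that at 99% of the stretch of the path in which the bonds change the electronic energy at B3LYP-D3(BJ)/def2-SVP in the gas phase is 23.6 kcal/mol above the minimum at the reactant end of the path, with C4-C6 at 1.72 Å (bond order 0.87).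

One question remains, namely how the bond changes are spread along the path. On that, the blind forecast that the path would run in one stage holds: along the path the bonds change in one stage.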